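`CCC[C:4](/[CH:6]=[CH:2]\[CH:9]=[CH2:3])=[O:8]`

As drawn, a propyl chain and a butadienyl chain both sit on the carbonyl carbon C4 in `CCC[C:4](/[CH:6]=[CH:2]\[CH:9]=[CH2:3])=[O:8]>>CCC[C:4]1=[CH:6][CH:2]=[CH:9][CH2:3][O:8]1`. The step drawn here, read from left to right, is a 6 pi electrocyclic ring closure. The reactant is an open-chain conjugated dienone: O8 is double-bonded to C4, and the carbon chain reads C4, C6, C2, C9, C3 in sequence, ending in the methylene C3, with C4 and C9 cis across C2-C6. C3-O8 forms as a new bond between that methylene end and the carbonyl oxygen. C4-O8 drops to a single bond, C6-C4 rises to a double bond, C2-C6 drops to a single bond, C9-C2 rises to a double bond, and C3-C9 drops to a single bond. The product is a six-membered oxygen ring, a pyran, with the propyl chain on C4 and the methylene C3 bonded to O8. Every barrier here is an electronic energy at B3LYP-D3(BJ)/def2-SVP; a solvent model enters by single points alone, on the geometries optimised in the gas phase; a barrier is counted from the reactant at its lowest located minimum. The barrier of this step is 23.1 kcal/mol in a conductor-like polarizable continuum model of acetonitrile, 22.4 kcal/mol in the SMD (solvation model based on density) continuum model of acetonitrile, and the shift is -0.7 kcal/mol. Taking the 134 counted steps of the class together, the shift of the barrier has -0.7 kcal/mol as its median and -0.9 kcal/mol to -0.5 kcal/mol as the span of eight in ten; this step is one of the counted; it lies within that span. For a further step that belongs to this class, the estimate of the barrier in the SMD model of acetonitrile is the value in the conductor-like model of acetonitrile less 0.7 kcal/mol, plus or minus 0.2 kcal/mol, the farthest that the span runs from its median; what the margin covers is the shift's spread among the counted steps, not a model's error. For the step at hand, 23.1 kcal/mol less 0.7 kcal/mol gives 22.4 kcal/mol, the very value computed in the SMD model of acetonitrile, to the tenth; without the 0.7 kcal/mol of the rule the gap is 0.7 kcal/mol.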